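Which bonds have to be made and changed in `COC(=O)C[C:3]#[N+:7][S-:1].c1cc([C:9]#[CH:4])co1>>COC(=O)C[c:3]1[n:7][s:1][cH:4][c:9]1-c1ccoc1`, and how far, and which way, is the barrier of this step corrected?

As drawn, from left to right, this step is a 1,3-dipolar cycloaddition of a nitrile sulfide to an alkyne.

The bonds to make are C3-C9 and S1-C4; neither exists in the reactants. The bonds to change are C3-N7 and C9-C4: each links the same two atoms on both sides of the arrow, and neither breaks.

The nitrile sulfide `COC(=O)C[C:3]#[N+:7][S-:1]` contains an open chain of three atoms, C3, N7 and S1. C3 is joined to N7 by a triple bond, and N7 is joined to S1 by a single bond. N7 carries a formal positive charge and S1 a formal negative charge. Beyond the chain, C3 bears a methylene group, and that methylene group bears a methyl ester group. S1 bears no further substituent.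

The alkyne `[CH:4]#[C:9]c1ccoc1` has a terminal triple bond between C9 and C4. C4 bears a hydrogen. C9 bears a furan ring, a five-membered ring with one oxygen, attached through its beta carbon.

The reacting ends pair as drawn: C3 with C9, and S1 with C4. The carbon that bears the methylene group thus meets the carbon that bears the furan ring, and the sulfur meets the carbon that bears the hydrogen.

The product `COC(=O)C[c:3]1[n:7][s:1][cH:4][c:9]1-c1ccoc1` contains a new five-membered ring of C3, N7, S1, C4 and C9, and it is drawn with no formal charges. In that ring, C3 bears the methylene group with its ester, C9 bears the furan ring, and C4 bears its hydrogen and is now bonded to S1.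

Both barriers count from the separated molecules, at B3LYP-D3(BJ)/def2-SVP in the gas phase, with geometries and harmonic frequencies of that level; in this class two molecules meet at the saddle point. Vibrations keep half a quantum each even at absolute zero: the zero-point energy; its change on the way to the saddle point goes into the barrier. The barrier goes from 4.6 kcal/mol in electronic energy to 5.4 kcal/mol with zero-point energy: by +0.8 kcal/mol. 337 reactions of the class are counted: their median correction is +0.5 kcal/mol, and four of five run from +0.3 kcal/mol to +0.8 kcal/mol. Adding 0.5 kcal/mol to the electronic barrier of each of these reactions gave the one with zero-point energy to within 0.3 kcal/mol in at least four cases in five: the margin to keep. Here: 5.1 kcal/mol by the sum, 5.4 kcal/mol by the calculation: 0.3 kcal/mol apart, inside the margin.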